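The structures in `CC1(C)CC(=O)[N-:5][N+:1]1=[CH2:3].C1C[C:8](=[O:9])C1>>CC1(C)CC(=O)[N:5]2[N:1]1[CH2:3][C:8]1(CCC1)[O:9]2` already show what surrounds each reacting atom. N5 carries the formal negative charge and stands next to a ring carbonyl group. N1 carries the formal positive charge, is bonded to a ring carbon bearing two methyl groups, and is doubly bonded to C3, a methylene end. Partner A is `[CH2:3]=[N+:1]1[N-:5]C(=O)CC1(C)C`, which bears N1, C3 and N5, and partner B is `[O:9]=[C:8]1CCC1`, which bears C8 and O9. The ring of partner A holds five atoms, and the ring of partner B holds four. C8 is the carbonyl carbon of partner B, flanked by two ring methylene groups, and O9 is its oxygen. The step drawn here, read from left to right, is a 1,3-dipolar cycloaddition of an azomethine imine to a carbonyl group. This way round is one of two ways in which these two partners could add; calculation alone does not settle which way such partners take in an experiment.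

Two bonds form, C3-C8 and N5-O9. In the same step, C3-N1 drops to a single bond and C8-O9 drops to a single bond. C3 joins C8 and N5 joins O9, so a new ring closes through N1, C3, C8, O9 and N5, while C8 stays in its original ring. The drawings leave several questions open. Do the two new bonds advance at one pace? Which partner gives up electrons? What does it cost to bend each partner into shape, and how high is the step?

Bond orders are Wiberg bond orders in the IAO basis and charges are IAO charges, at B3LYP-D3(BJ)/def2-SVP. How long are the two new bonds at the transition state, and how far has each come? The optimised structure has 1.74 Å for C3-C8 and 2.15 Å for N5-O9 at the transition state. The product end of the path has C3-C8 measuring 1.57 Å at the product end of the path and N5-O9 measuring 1.50 Å. At the transition state, C3-C8 is further along than N5-O9: the bond order of C3-C8 at the transition state, 0.71, is larger than that of N5-O9, 0.31. C3-C8 has covered 74% of the way to its product bond order at the transition state, while N5-O9 has covered 35% of the way to its product bond order. Across both bonds, the two forming bonds have made 55% of their change in bond order on average, and the saddle point is central. The two bonds drawn double in the reactants show a C3-N1 bond order of 1.13 at the transition state and a C8-O9 bond order of 1.32.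

Which way does charge pass between the partners? Partner A has given up 0.29 e of charge at the transition state, and partner B has taken up 0.29 e of charge at the transition state. The formally negative atom of partner A appears as N5 with a charge of -0.36 e at the reactant end of the path and as N5 with a charge of -0.15 e at the transition state.

The remaining questions concern energy. Unless something else is named, an energy here is an electronic energy at M06-2X/def2-TZVP on geometries from B3LYP-D3(BJ)/def2-SVP in the gas phase and a barrier is counted from the complex of the two partners. Which partner pays the greater price for reaching its transition-state shape? In the calculation, the electronic distortion energy of partner B at B3LYP-D3(BJ)/def2-SVP in the gas phase, 29.3 kcal/mol, is larger than that of partner A, 26.1 kcal/mol. Opposite this cost of bending stands an electronic interaction energy of -34.7 kcal/mol between the two distorted partners at the transition state at B3LYP-D3(BJ)/def2-SVP in the gas phase.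

How high is the step, and where does it end? The calculation gives a barrier of 39.8 kcal/mol above the complex of the two partners, in electronic energy at M06-2X/def2-TZVP//B3LYP-D3(BJ)/def2-SVP in the gas phase. At its far end stands a 26.2 kcal/mol reaction energy between the minima at the two ends of the path, in electronic energy at M06-2X/def2-TZVP//B3LYP-D3(BJ)/def2-SVP in the gas phase.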